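The forecaster's first thought went to the drawn step, `CS[C:8](=[S:2])[O:9][CH2:1][C@@H:5](C)F>>CS[C:8]([SH:2])=[O:9].C[C:5](F)=[CH2:1]`. The step drawn here, read from left to right, is a Chugaev elimination. In the reactant, S2 is the thiocarbonyl sulfur on C8, O9 links C8 to the methylene carbon C1, and C5, joined to C1, carries H5, a fluorine and a methyl group. H5-S2 forms, and H5-C5 and C1-O9 break. C5-C1 rises to a double bond, O9-C8 rises to a double bond, and C8-S2 drops to a single bond.

The forecaster pictured S2 taking H5 from C5 within a ring of six atoms. The forecaster reasoned that O9 would leave C1 with its electron pair and that C1 would carry some positive charge. The forecaster expected C1, a primary carbon, to support that charge poorly, and it expected this to push the barrier up. The forecaster argued that the fluorine on C5 would ease the departure of H5 and would work against the cleavage of C1-O9. The thiocarbonyl sulfur was thought to be a much better hydrogen acceptor than an ester carbonyl oxygen, and that should hold the barrier down. The forecaster reasoned that the size of the sulfur and the ring would keep the bond changes fairly synchronous. It expected C1-O9 to be stretched towards breaking and H5-C5 to be lengthened on the way to sulfur. The forecaster concluded that the saddle point would sit near the middle of the path.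

In the calculation, the path has a single stage, and the saddle point carries a single imaginary frequency of 541i cm-1. Across that motion, of the stretching of the three forming and breaking bonds in the imaginary mode, H5-C5 makes up 42%; likewise, of the stretching of the three forming and breaking bonds in the imaginary mode, H5-S2 makes up 41%, and of the stretching of the three forming and breaking bonds in the imaginary mode, C1-O9 makes up 17%.

Start at the carbon that gives up its hydrogen: the optimised structure has an H5-C5 distance of 1.10 Å at the reactant end of the path, and the saddle point has an H5-C5 distance of 1.25 Å at the transition state. The forecast of 1.38 Å for H5-C5 is 0.13 Å longer than the calculated value. At the oxygen end of the ring, the computed geometry has a C1-O9 distance of 1.43 Å at the reactant end of the path and then a C1-O9 distance of 2.04 Å at the transition state. The forecast of 2.02 Å for C1-O9 is 0.02 Å shorter than the calculated value and counts as a hit. The new bond to sulfur shows an H5-S2 distance of 1.79 Å and then an H5-S2 distance of 1.35 Å at the product end of the path.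

How far have the bonds come? By bond order is meant the Wiberg bond order in the IAO basis, by charge the IAO charge, at B3LYP-D3(BJ)/def2-SVP. The saddle point has an H5-S2 bond order of 0.33 at the transition state, an H5-C5 bond order of 0.56 and a C1-O9 bond order of 0.34. The bond order of C1-O9 at the transition state, 0.34, is smaller than that of H5-C5, 0.56. The remaining ring bonds show a C5-C1 bond order of 1.29 at the transition state, an O9-C8 bond order of 1.51 and a C8-S2 bond order of 1.29. Put as progress, H5-S2 stands at 34% of its change in bond order, and H5-C5 stands at 39% of its change in bond order. On the side of the oxygen, C1-O9 stands at 62% of its change in bond order. At the transition state, C1-O9 is further along than H5-S2, and C1-O9 is further along than H5-C5 at the transition state. The bond changes are thus less synchronous than the forecaster expected. On average the three forming and breaking bonds stand at 45% of their change in bond order at the transition state. On the place of the saddle point along the path, the blind forecast that the transition state would be central holds: the saddle point is central.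

The energy of the step remains. Energies are given in free energy (low modes after Grimme, 1 atm) at ωB97M-V/def2-TZVP//B3LYP-D3(BJ)/def2-SVP in the gas phase, unless something else is named, and a barrier is counted from the minimum at the reactant end of the path. The overall step carries a -1.3 kcal/mol reaction energy in free energy (low modes after Grimme, 1 atm) between the minima at the two ends of the path at ωB97M-V/def2-TZVP//B3LYP-D3(BJ)/def2-SVP in the gas phase. The height of the climb is the remaining question: with the saddle point and the minima on both sides kept as optimised at B3LYP-D3(BJ)/def2-SVP, the barrier in free energy (low modes after Grimme, 1 atm) above the minimum at the reactant end of the path in the gas phase comes to 38.4 kcal/mol at B3LYP-D3(BJ)/def2-SVP, 39.6 kcal/mol at B3LYP/6-31G(d), 41.1 kcal/mol at PBE0-D3(BJ)/def2-SVP, 42.3 kcal/mol at ωB97X-D/6-311+G(d,p) and 44.5 kcal/mol at ωB97M-V/def2-TZVP. The blind forecast of 36.0 kcal/mol for the barrier in free energy (low modes after Grimme, 1 atm) above the minimum at the reactant end of the path at ωB97M-V/def2-TZVP//B3LYP-D3(BJ)/def2-SVP in the gas phase lies 8.5 kcal/mol under the calculated value.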